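A forecaster on this case could see the structures, the bonds that change, the level and the medium, and none of the numbers of the calculation. The reaction as drawn is `CC[CH2:4]/[CH:6]=[CH:5]\[CH:7]=[CH:1]/[C:11](OC)=[CH2:3]>>CC\[CH:4]=[CH:6]/[CH:5]=[CH:7]\[CH:1]=[C:11](\OC)[CH3:3]`. In the reactant the carbon chain runs C4, C6, C5, C7, C1, C11, C3, with double bonds at C6-C5, C7-C1 and C11-C3. C4 carries the ethyl group, C11 carries the methoxy group, and C3 is the methylene end. H4 leaves C4 and arrives at C3, so the bond H4-C4 breaks and the bond H4-C3 forms. In the product C4-C6, C5-C7 and C1-C11 are the double bonds, and the other three chain bonds are drawn single. As drawn, from left to right, this step is a [1,7]-sigmatropic hydrogen shift.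

The forecaster pictured the chain coiled into a near-helix, with H4 bridging C3 and C4. The cis double bonds should make that coil accessible. The forecaster reasoned that the methoxy group on C11 would act as a donor and would trim the barrier a little. The forecaster thought that breaking H4-C4 would be eased by the ethyl group on C4 and by the developing conjugation. For the transition state it expected H4 between the two carbons, with both partial bonds stretched. The step was expected to be mildly exergonic, and the forecaster reasoned that H4-C4 should therefore be somewhat shorter than H4-C3. The forecaster concluded that the geometry would stay close to symmetric and that the transition state would be central. The forecaster guessed a figure for the barrier from these points, and it guessed a length for each of the two bonds to H4.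

Now the energies. Barriers are counted from the reactant at its lowest located minimum; unless something else is named they are given in free energy (low modes after Grimme, 1 atm), in the gas phase, at ωB97M-V/def2-TZVP//B3LYP-D3(BJ)/def2-SVP. For the two ends of the step, the calculation finds a reaction energy of -4.7 kcal/mol in free energy (low modes after Grimme, 1 atm) between the separate, relaxed molecules of the two sides at ωB97M-V/def2-TZVP//B3LYP-D3(BJ)/def2-SVP in the gas phase. Between those ends the step has to pass a 26.7 kcal/mol barrier in free energy (low modes after Grimme, 1 atm) above the reactant at its lowest located minimum at ωB97M-V/def2-TZVP//B3LYP-D3(BJ)/def2-SVP in the gas phase. The blind forecast of 24.0 kcal/mol for the barrier in free energy (low modes after Grimme, 1 atm) above the reactant at its lowest located minimum at ωB97M-V/def2-TZVP//B3LYP-D3(BJ)/def2-SVP in the gas phase was 2.7 kcal/mol too low.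

The geometry of the migrating hydrogen comes next. The breaking bond starts from H4-C4 at 1.11 Å at the reactant end of the path and reaches H4-C4 at 1.35 Å at the transition state. The forecast of 1.40 Å for H4-C4 was 0.05 Å too long, which counts as a hit. The forming bond shows H4-C3 at 1.39 Å. The forecast of 1.50 Å for H4-C3 was 0.11 Å too long. The path closes with H4-C3 at 1.10 Å at the product end of the path. Side by side, H4-C4 at the transition state, 1.35 Å, is shorter than H4-C3, 1.39 Å.

The electronic side of the saddle point needs a definition. By bond order is meant the Wiberg bond order in the IAO basis, by charge the IAO charge, at B3LYP-D3(BJ)/def2-SVP. The two bonds to the hydrogen have a bond order of 0.47 for H4-C4 at the transition state and a bond order of 0.44 for H4-C3. Along the carbon chain the saddle point has a bond order of 1.30 for C4-C6, a bond order of 1.37 for C5-C7 and a bond order of 1.33 for C1-C11. The alternate chain bonds have a bond order of 1.49 for C6-C5, a bond order of 1.46 for C7-C1 and a bond order of 1.33 for C11-C3.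

The whole route can then be described. The path has a single stage. For the two bonds to the hydrogen, H4-C4 has made 48% of its change in bond order at the transition state, and H4-C3 has made 45% of its change in bond order. The two forming and breaking bonds have made 47% of their change in bond order on average. The blind forecast that the transition state would be central holds: the saddle point is central.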